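Read the reactant `[H]/N=C(/C)[N:9](O)[CH2:1][CH3:7]` as drawn. N9 carries three groups: a hydroxyl group, the carbon of an imine unit that also bears a methyl group, and an ethyl group. The ethyl group is where everything happens. Its inner carbon is C1, which is bonded to N9, to the hydrogen H1 and to the methyl carbon C7.

What has to change to reach `[H]/[C-:1]=[N+:9](O)/C(C)=N\[H]` and methane, `[CH4:7]`? C1-C7 breaks, C1-H1 breaks, and C7-H1 forms, so that the methyl group leaves with a hydrogen taken from the very carbon it was attached to. In the product C1-N9 rises to a double bond, with a formal negative charge drawn on C1 and a formal positive charge on N9. The three reacting atoms C1, H1 and C7 make up a ring of three atoms at the transition state. No second molecule takes part.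

What would one expect from these structures alone? The forecaster reasoned that two bonds on a saturated carbon are given up while only one new bond is made. It reasoned that N9 could offer the remaining carbon only limited support, so the barrier should be very large. The forecaster concluded that the transition state should lie late, close to the products. It thought that the methyl carbon would have to move out first, and that the hydrogen would shift across only afterwards. The forecaster pictured a passage in two stages, with a carbon-carbon stretch that would be followed by a sharp hydrogen shift near the top.

Two conventions are needed for what comes next. On the energies, energies are given in electronic energy at B3LYP-D3(BJ)/def2-SVP in the gas phase, unless something else is named, and a barrier is counted from the minimum at the reactant end of the path. On the bonds, by bond order is meant the Wiberg bond order in the IAO basis, by charge the IAO charge.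

Where do the three atoms stand at the top of the path? The calculation finds that at 33% of the stretch of the path in which the bonds change the electronic energy at B3LYP-D3(BJ)/def2-SVP in the gas phase is 77.2 kcal/mol above the minimum at the reactant end of the path, with C7-H1 at 1.41 Å (bond order 0.33), C1-H1 at 1.21 Å (0.61), C1-C7 at 2.19 Å (0.54). This is the transition state itself. On its position: the blind forecast that the transition state would be late does not hold: judged by how far the bond changes have come, the transition state is early.

How high is that top? The calculation gives a barrier of 77.2 kcal/mol in electronic energy above the minimum at the reactant end of the path at B3LYP-D3(BJ)/def2-SVP in the gas phase. A single-point energy on the same geometry gives a barrier of 81.7 kcal/mol in electronic energy above the minimum at the reactant end of the path at ωB97M-V/def2-TZVP//B3LYP-D3(BJ)/def2-SVP in the gas phase. On the height: the blind forecast of 78.0 kcal/mol for the barrier in electronic energy above the minimum at the reactant end of the path at B3LYP-D3(BJ)/def2-SVP in the gas phase came out 0.8 kcal/mol too high, which counts as a hit.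

What is there to look at beyond the top? The thing to watch is how H1 sits between its old partner C1 and its new partner C7, and how far apart the two carbons are. The calculation finds that at 73% of the stretch of the path in which the bonds change the electronic energy at B3LYP-D3(BJ)/def2-SVP in the gas phase is 62.5 kcal/mol above the minimum at the reactant end of the path, with C7-H1 at 1.11 Å (bond order 0.84), C1-H1 at 1.71 Å (0.12), C1-C7 at 2.51 Å (0.11).

Do the bonds change one by one? The calculation locates each change on the path: C1-C7 is half changed at 34% of the stretch of the path in which the bonds change, C1-H1 is half changed at 38% of that stretch, and C7-H1 is half changed at 39% of that stretch. On the sequence: the blind forecast that C1-C7 would change before C1-H1 along the path stays open: the calculation does not settle it.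

And the shape of the passage as a whole? On that question, the forecast that the path would run in two stages does not hold: the path runs in one stage.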